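Which groups sit on the reacting atoms? Take the fluoro member, `F[C:3]([CH:7]=[CH2:6])=[CH2:8].Fc1cc(F)cc(C[CH:9]=[O:4])c1>>Fc1cc(F)cc(C[C@H:9]2[CH2:6][CH:7]=[C:3](F)[CH2:8][O:4]2)c1`. The diene `[CH2:6]=[CH:7][C:3](=[CH2:8])F` has two methylene ends, C6 and C8, and neither bears a group of its own. The aldehyde `[O:4]=[CH:9]Cc1cc(F)cc(F)c1` offers C9 and O4: C9 carries a hydrogen and a methylene link to the difluorophenyl ring, and O4 carries nothing further. C3, the carbon next to C8, bears the fluorine, and C7 lies between C3 and C6 with one hydrogen.

Which bonds change? C6-C9 forms and C8-O4 forms. C7-C3 rises to a double bond, C6-C7 drops to a single bond, C3-C8 drops to a single bond, and C9-O4 drops to a single bond. The product `F[C:3]1=[CH:7][CH2:6][C@H:9](Cc2cc(F)cc(F)c2)[O:4][CH2:8]1` is a six-membered ring that holds O4.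

What differs from member to member? The group on C3 differs, and all else stays. Two of the groups reach C3 through a halogen atom: fluoro and bromo. Three reach it through carbon: the formyl group of `[CH2:6]=[CH:7][C:3](=[CH2:8])C=O`, the methyl group and the trifluoromethyl group. C3 is bonded to the reacting end C8 and stands two bonds from C6. In every member the reacting atoms form a ring of six atoms at the transition state.

What should the group on C3 do to the barrier? The forecaster reasoned that the carbonyl was the electron-poor partner and that the barrier should fall as the diene grew richer in electrons. It expected the methyl group to give the lowest barrier as a small donor. The bromo group should come next, with lone pairs that would feed back into the diene and offset part of its inductive pull. The formyl group should pull strongly on the diene, but the forecaster argued that its polarization of C6 and C8 would compensate and keep it in the middle. The fluoro group would leave the diene depleted and should stand higher still. The trifluoromethyl group was expected to be the purest inductive drain, with the highest barrier of all.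

How high is each barrier? Unless something else is named, an energy here is an electronic energy at ωB97M-V/def2-TZVP on geometries from B3LYP-D3(BJ)/def2-SVP in the gas phase and a barrier is counted from the separated molecules. The members are compared by their exo transition states, and the endo ones are left out. The blind forecast that the barriers would rise in the order the methyl member, the bromo member, the formyl member, the fluoro member and the trifluoromethyl member does not hold: in rising order of the barrier in electronic energy above the separated molecules at ωB97M-V/def2-TZVP//B3LYP-D3(BJ)/def2-SVP in the gas phase: the formyl member, 20.6 kcal/mol; the trifluoromethyl member, 22.7 kcal/mol; the bromo member, 25.4 kcal/mol, and the methyl member, 25.7 kcal/mol, about the same; the fluoro member, 27.7 kcal/mol. That leaves a range of 7.1 kcal/mol between the lowest and the highest value of the barrier in electronic energy above the separated molecules at ωB97M-V/def2-TZVP//B3LYP-D3(BJ)/def2-SVP in the gas phase in the series.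

How far have the two new bonds come at the saddle point? By bond order is meant the Wiberg bond order in the IAO basis, at B3LYP-D3(BJ)/def2-SVP. The transition state is central in all five members. Take the formyl group and the fluoro group on C3 in turn. C6-C9 stands at 43% of its change in bond order at the transition state of the formyl member, and C8-O4 stands at 40% of its change in bond order. C6-C9 stands at 49% of its change in bond order at the transition state of the fluoro member, and C8-O4 stands at 36% of its change in bond order.

How evenly do the bonds change across the five? The transition states show a synchronicity of 0.96 at the transition state of the formyl member, a synchronicity of 0.92 at the transition state of the trifluoromethyl member and a synchronicity of 0.89 at the transition state of the bromo member. The two remaining members come with a synchronicity of 0.85 at the transition state of the methyl member and a synchronicity of 0.85 at the transition state of the fluoro member.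

Now the reaction energies from the calculation. In rising order of the reaction energy in electronic energy between the separate, relaxed molecules of the two sides at ωB97M-V/def2-TZVP//B3LYP-D3(BJ)/def2-SVP in the gas phase: the formyl member, -33.0 kcal/mol; the trifluoromethyl member, -31.6 kcal/mol; the bromo member, -30.2 kcal/mol, and the methyl member, -30.0 kcal/mol, about the same; the fluoro member, -27.7 kcal/mol.

Does the reaction energy go along with the barrier here?

Among the five members, in every pair that differs in both, the lower barrier in electronic energy above the separated molecules at ωB97M-V/def2-TZVP//B3LYP-D3(BJ)/def2-SVP in the gas phase goes with the lower reaction energy between the separate, relaxed molecules of the two sides.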